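Bonds to make and break in `COC(=O)C[C:5](=[O:7])[Si:2](C)(C)C>>COC(=O)C[C:5][O:7][Si:2](C)(C)C`: Si2-O7 is the new bond, Si2-C5 breaks, and C5-O7 drops to a single bond. As drawn, from left to right, this step is a 1,2-shift of silicon from carbon to oxygen in an acylsilane.

Notes on the left-hand molecule: it is an open chain with two carbonyl groups, joined through a single methylene carbon. One carbonyl belongs to a methyl ester, and its carbon carries the methoxy group and the methylene carbon. The other is the reacting one. C5 has three neighbours: O7 by a double bond, Si2 by a single bond, and the methylene carbon by a single bond. Si2 has four neighbours, C5 and three methyl groups, which makes it the silicon of a trimethylsilyl group. O7 has C5 as its sole neighbour.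

Away from the reacting atoms the drawing stays the same on both sides: the methyl ester, the methylene carbon with its two hydrogens, and the three methyl groups on silicon. No hydrogen changes place. Neither molecule holds a ring, and neither carries a formal charge. Both sides contain the same atoms, so the two molecules are isomers.

New on the right-hand side: O7 now bridges C5 and Si2, and Si2 has O7 as its fourth neighbour beside the three methyl groups. C5 bears two bonds, one to O7 and one to the methylene carbon, which makes it a neutral carbene carbon as drawn.

On geometries from B3LYP-D3(BJ)/def2-SVP throughout: electronic energies in the gas phase, with barriers from the reactant at its lowest located minimum. Between B3LYP/def2-SVP and B3LYP-D3(BJ)/def2-SVP this step's barrier moves by +2.0 kcal/mol: from 37.7 kcal/mol to 39.7 kcal/mol. In its class, 41 steps computed alike, the same change comes to +1.4 kcal/mol in the median and to between +0.5 kcal/mol and +2.1 kcal/mol in eight of ten: this step lies inside that span. For a next step of this class computed alike: add the class's median to the barrier at B3LYP/def2-SVP and allow for 0.9 kcal/mol: in eight of ten or more of these steps the sum lay that near the barrier at B3LYP-D3(BJ)/def2-SVP. On this step itself 37.7 kcal/mol with the median added gives 39.1 kcal/mol, 0.6 kcal/mol from the 39.7 kcal/mol at B3LYP-D3(BJ)/def2-SVP: within that allowance; without the median added the miss is 2.0 kcal/mol; this step is itself among the 41 steps counted.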